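What can be read off the drawing before any energy is asked for? In the diene `[CH2:7]=[C:1](C)/[CH:9]=[CH:5]/OC(C)=O` the acetoxy group sits on C5, a methyl group on C1, and C7 is a bare methylene end. In the alkyne `[CH:3]#[C:4]C#N` the cyano group sits on C4, and C3 carries only a hydrogen. Two new bonds, C7-C4 and C5-C3, close a six-membered ring. The product is `CC(=O)O[C@H]1C=C(C)CC(C#N)=C1`.

How high should the climb be? The forecaster reasoned that the oxygen on C5 and the methyl on C1 push electron density toward C7, and that the cyano group makes C3 the electrophilic end of the alkyne. It reasoned that this pairing of ends does not line up the polarisation at its strongest, so the barrier should stand somewhat above that of the other orientation. The forecaster thought that the two substituents would still ease the reaction against an unsubstituted pair. The reaction energy was expected to be strongly negative, since two pi bonds would be traded for two sigma bonds.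

Which number is meant by the barrier has to be fixed before one is quoted: what follows is electronic energy at ωB97M-V/def2-TZVP on geometries from B3LYP-D3(BJ)/def2-SVP in the gas phase wherever nothing else is named, with each barrier counted from the separated molecules. For this saddle point the calculation finds a 19.3 kcal/mol barrier in electronic energy above the separated molecules at ωB97M-V/def2-TZVP//B3LYP-D3(BJ)/def2-SVP in the gas phase. The blind forecast of 21.0 kcal/mol for the barrier in electronic energy above the separated molecules at ωB97M-V/def2-TZVP//B3LYP-D3(BJ)/def2-SVP in the gas phase lies 1.7 kcal/mol over the calculated value and counts as a hit. On the energy of the whole step, the blind forecast of -56.0 kcal/mol for the reaction energy in electronic energy between the separate, relaxed molecules of the two sides at ωB97M-V/def2-TZVP//B3LYP-D3(BJ)/def2-SVP in the gas phase lies 11.6 kcal/mol over the calculated value.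

What happens when the kind of energy is changed? As for vibration at rest, going from electronic energy to electronic energy with zero-point energy at B3LYP-D3(BJ)/def2-SVP in the gas phase moves the barrier, counted from the separated molecules, by 0.5 kcal/mol, which counts as about the same. On the thermal side, going from electronic energy to enthalpy at B3LYP-D3(BJ)/def2-SVP in the gas phase moves the barrier, counted from the separated molecules, by 0.1 kcal/mol, which counts as about the same. The free energy of activation is the difference in free energy between the saddle point and the starting molecules, with thermal and entropic terms included at a chosen standard state. For that quantity, going from electronic energy to free energy (harmonic, 1 atm) at B3LYP-D3(BJ)/def2-SVP in the gas phase raises the barrier, counted from the separated molecules, by 11.4 kcal/mol. With the low modes treated after Grimme the result is a 31.2 kcal/mol barrier in free energy (low modes after Grimme, 1 atm) above the separated molecules at ωB97M-V/def2-TZVP//B3LYP-D3(BJ)/def2-SVP in the gas phase. The other standard state yields a 29.3 kcal/mol barrier in free energy (low modes after Grimme, 1 M) above the separated molecules at ωB97M-V/def2-TZVP//B3LYP-D3(BJ)/def2-SVP in the gas phase.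

And what does the choice of functional and basis do on fixed geometries? Side by side, keeping the structures of the saddle point and of the minima on both sides as B3LYP-D3(BJ)/def2-SVP gave them, the barrier in electronic energy above the separated molecules in the gas phase is 13.7 kcal/mol at B3LYP-D3(BJ)/def2-SVP, 19.2 kcal/mol at M06-2X/def2-TZVP, 17.8 kcal/mol at ωB97X-D/def2-SVP, 20.2 kcal/mol at ωB97X-D/def2-TZVP and 19.3 kcal/mol at ωB97M-V/def2-TZVP.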